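`COC(=O)[C:8]1=[C:9](c2ccccn2)[C@H:7]2O[C@@H:5]1[CH:4]=[CH:6]2`

The bonds to account for are C7-C6, C5-C4, C7-C9, C8-C5, C4-C6 and C9-C8, each between labelled atoms of the reaction `COC(=O)[C:8]1=[C:9](c2ccccn2)[C@H:7]2O[C@@H:5]1[CH:4]=[CH:6]2>>COC(=O)[c:8]1[c:9](-c2ccccn2)[cH:7]o[cH:5]1.[CH:6]#[CH:4]`. The step drawn here, read from left to right, is a retro-Diels-Alder loss of an alkyne from a 7-oxanorbornadiene to a furan. The reactant `COC(=O)[C:8]1=[C:9](c2ccccn2)[C@@H:7]2[CH:6]=[CH:4][C@H:5]1O2` is a bicycle with two bridgehead carbons, C5 and C7, each bearing one hydrogen. Three bridges join these carbons. One bridge is a single oxygen atom. Another consists of C8 and C9, joined by a double bond. The third consists of C4 and C6, also joined by a double bond. The carbons C5, C8, C9, C7, C6 and C4 make up a six-membered ring, and the oxygen spans this ring between C5 and C7. Each of the two five-membered rings of the bicycle holds the oxygen, C5 and C7; C8 and C9 complete one, C4 and C6 the other. C8 bears the methyl ester group, attached through its carbonyl carbon. C9 bears a pyridine ring, attached through the ring carbon next to the ring nitrogen. C4 and C6 each carry one hydrogen and no other group. Two bonds break in this step: C7-C6 and C5-C4. The other changes lie in bonds already present in the reactant. C7-C9 rises to a double bond. C8-C5 rises to a double bond. C9-C8 drops to a single bond. C4-C6 rises to a triple bond. The furan `COC(=O)[c:8]1[cH:5]o[cH:7][c:9]1-c1ccccn1` has as its new ring the five atoms oxygen, C5, C8, C9 and C7, with one hydrogen on each of C5 and C7 and the two substituents on C8 and C9. The alkyne `[CH:6]#[CH:4]` is acetylene, made up of C4 and C6 with their hydrogens. In this class one molecule passes through the saddle point; level, geometries and harmonic frequencies: B3LYP-D3(BJ)/def2-SVP, gas phase; both barriers count from the reactant at its lowest located minimum. Vibrations keep half a quantum each even at absolute zero: the zero-point energy; its change on the way to the saddle point goes into the barrier. A correction of -3.4 kcal/mol leads from 38.5 kcal/mol in electronic energy to 35.1 kcal/mol with zero-point energy. Four in five of 196 counted reactions of the class show a correction from -3.4 kcal/mol to -2.3 kcal/mol, median -2.9 kcal/mol. For a further reaction of the class: its electronic barrier less 2.9 kcal/mol, margin 0.6 kcal/mol: enough in at least four of five counted reactions. What the median correction gives here, 35.6 kcal/mol, misses the computed 35.1 kcal/mol by 0.5 kcal/mol: inside the margin.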